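Both reactants are short chains of the same build, and both close to a four-membered ring. The amino member is `C/[C:6](N)=[N:1]\[C:3](N)=[CH:2]\C`, the hydrogen member is `C/[CH:6]=[N:1]\[C:3](N)=[CH:2]\C`. In each, C2 is the end of a carbon-carbon double bond and bears a methyl group and a hydrogen. Its neighbour C3 bears an amino group and is bonded to N1. N1 is doubly bonded to C6, the other end of the chain, and C6 bears a methyl group. The one thing that differs is the second group on C6, an amino group in one case and a hydrogen in the other. The change therefore sits directly on an atom that gains a bond.

Set beside the products, `C[C:6]1(N)[N:1]=[C:3](N)[CH:2]1C` and `C[CH:6]1[N:1]=[C:3](N)[CH:2]1C`, the bookkeeping is plain. C6-C2 forms. C3-C2 drops to a single bond. C3-N1 rises to a double bond. C6-N1 drops to a single bond. At the transition state the reacting atoms form a ring of four atoms.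

What would one say from the drawings alone? The forecaster reasoned that the amino group on C3 should push electron density toward C2. The forecaster pictured C6 as the electron-poor end that C2 would attack. The forecaster thought that the hydrogen member would profit from this polarity. The forecaster argued that an extra amino group on C6 would feed into the C6-N1 double bond and would blunt the electrophilic character of C6. It reasoned that the reactant would gain a stabilisation that would have to be given up as C6 turns tetrahedral. The forecaster expected, too, that a second substituent on C6 would leave little room in the small ring. The forecaster concluded that the hydrogen member would have the lower barrier, with the amino member expected several units of energy above it.

A word on conventions: unless something else is named, an energy here is an electronic energy at B3LYP-D3/TZVP in the gas phase, and a barrier is counted from the reactant as the data set optimised it on its own. The energies are the RGD1 data set's own, at B3LYP-D3/TZVP; the set assigned each saddle point to its reaction with a trained classifier and reports no path followed from any of them at a DFT level; bond orders and charges are ours, at B3LYP-D3(BJ)/def2-SVP on the data set's geometries.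

On which member sits where: the blind forecast that the hydrogen member would have the lower barrier does not hold: the barrier in electronic energy at B3LYP-D3/TZVP in the gas phase (above the reactant as the data set optimised it on its own) for the amino member, 31.1 kcal/mol, is lower than that for the hydrogen member, 34.8 kcal/mol. As for the size of the gap, the blind forecast of 4.0 kcal/mol for the gap by which the hydrogen member would lie below the other, both barriers taken in electronic energy at B3LYP-D3/TZVP in the gas phase (above the reactant as the data set optimised it on its own), came out 7.7 kcal/mol too large. Taken from one member to the other, the barrier in electronic energy at B3LYP-D3/TZVP in the gas phase (above the reactant as the data set optimised it on its own) of the amino member lies 3.7 kcal/mol below that of the hydrogen member.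

Next comes the other side of the step, the ring itself. According to the computed energies, the reaction energy in electronic energy at B3LYP-D3/TZVP in the gas phase (between the molecules of the two sides, each as the data set optimised it on its own) for the hydrogen member, -0.1 kcal/mol, is lower than that for the amino member, 9.8 kcal/mol.

Now the saddle points. On how far bonding has changed, the bond orders are of Wiberg's kind, in the IAO basis, at B3LYP-D3(BJ)/def2-SVP on the data set's geometries. By that measure the transition state is central in both members. The amino group stands on C6. The bond to ask about is the new one, C6-C2. In the optimised structures, C6-C2 at the transition state of the amino member, 2.12 Å, is shorter than that bond at the transition state of the hydrogen member, 2.20 Å.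

Does the C6-C2 distance at the transition state go along with the barrier here? In this pair the lower barrier in electronic energy at B3LYP-D3/TZVP in the gas phase goes with the shorter C6-C2 distance at the transition state.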